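The forecaster could see the structures and the bonds that change, but it could see no number from the calculation. The drawn reaction is `CC[C:5](/[CH:2]=[N:9]/c1cccc(OC)c1)=[N+:4]=[N-:8]>>CC[c:5]1[cH:2][n:9](-c2cccc(OC)c2)[n:8][n:4]1`. As drawn, from left to right, this step is a ring closure of an alpha-diazoimine to a 1,2,3-triazole. In the reactant, C5 bears the ethyl group and the diazo unit, whose nitrogens are N4 and N8, with N8 at the terminus. C5 is also bonded to C2, and C2 is double-bonded to the imine nitrogen N9, which carries the meta-methoxyphenyl ring. As drawn, N9-N8 is the one bond that forms, and no bond breaks. The drawn product holds a five-membered ring. The new bond N9-N8 closes that ring, which also contains C5, C2 and N4.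

The forecaster reasoned that the lone pair on N9 would be the nucleophilic end and that the terminal N8 would be the electrophilic end. The forecaster pictured N9 swinging in toward N8 along a chain that would stay close to flat. The forecaster reasoned that the aryl group on N9 would withdraw electron density from the nucleophilic end and raise the barrier slightly; it expected the meta methoxy group and the ethyl group to change the barrier by small amounts. The forecaster argued that the product would gain a stabilised ring and lose the high-energy diazo character, so the step should release a great deal of free energy. The forecaster concluded that this driving force should pull the saddle toward the reactant, so the transition state should come early with N9 and N8 still well apart. From these points the forecaster inferred one estimate for the barrier and one for the N9-N8 separation at the transition state.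

Energies come next: unless something else is named, barriers are counted from the minimum at the reactant end of the path and given in free energy (low modes after Grimme, 1 atm), in the gas phase, at ωB97M-V/def2-TZVP//B3LYP-D3(BJ)/def2-SVP. The climb from the open chain comes out as a barrier of 9.6 kcal/mol at ωB97M-V/def2-TZVP//B3LYP-D3(BJ)/def2-SVP in the gas phase, in free energy (low modes after Grimme, 1 atm), above the minimum at the reactant end of the path. The blind forecast of 11.0 kcal/mol for the barrier in free energy (low modes after Grimme, 1 atm) above the minimum at the reactant end of the path at ωB97M-V/def2-TZVP//B3LYP-D3(BJ)/def2-SVP in the gas phase proved 1.4 kcal/mol too high, which counts as a hit. Beyond the saddle point, the path ends at the triazole, with a -22.9 kcal/mol reaction energy at ωB97M-V/def2-TZVP//B3LYP-D3(BJ)/def2-SVP in the gas phase, in free energy (low modes after Grimme, 1 atm), between the minima at the two ends of the path.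

The geometry of the ring closure is the next question. The closed ring has an N9-N8 distance of 1.35 Å at the product end of the path. The optimised saddle point has an N9-N8 distance of 2.30 Å at the transition state. The forecast of 2.05 Å for N9-N8 proved 0.25 Å too short.

For the electronic description, by bond order is meant the Wiberg bond order in the IAO basis, by charge the IAO charge, at B3LYP-D3(BJ)/def2-SVP. The open chain carries -0.30 e on N9 at the reactant end of the path and -0.08 e on N8. The saddle point carries -0.27 e on N9 at the transition state and -0.04 e on N8.

How far has the ring closure come at that point? The structure has N9-N8 with a bond order of 0.29 and N4-N8 with a bond order of 2.23. Along the carbon side of the chain stand C2-C5 with a bond order of 1.22 and N9-C2 with a bond order of 1.64. N9-N8 stands at 19% of its change in bond order. In the calculation, the path runs in one stage. The blind forecast that the transition state would be early holds: the saddle point is early.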